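A propyl chain and a carbonyl group sit next to each other on a four-membered carbon ring: `CCC[C@H:3]1[CH2:5][CH2:9][C:8]1=O>>CCC[CH:3]=[C:8]=O.[CH2:5]=[CH2:9]`. The step drawn here, read from left to right, is a [2+2] cycloreversion of a cyclobutanone to a ketene and an alkene.

What does the reactant carry, atom by atom? It is the cyclobutanone `CCC[C@H:3]1[CH2:5][CH2:9][C:8]1=O`, and its ring consists of C3, C5, C9 and C8, all of them carbon. C8 is the carbonyl carbon: it bears a doubly bonded oxygen and no hydrogen. C3, its neighbour in the ring, bears one hydrogen and the propyl chain, and it is the one stereocentre as drawn. C5 and C9 are methylene groups, each with two hydrogens and nothing beyond its two ring neighbours.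

How is the ring joined up? Going round it, C3 is bonded to C5, C5 to C9, C9 to C8, and C8 back to C3. Every ring atom takes part in the change, and every ring bond changes.

Which bonds are lost? Two bonds break: C3-C5 and C9-C8. These two share no atom, and each one joins a methylene carbon to a carbon that bears a substituent. The propyl chain and the bond from C8 to oxygen are drawn alike on both sides of the arrow.

What becomes of the other two ring bonds, and what is new? C3-C8 rises to a double bond, and C5-C9 rises to a double bond. The products are the ketene `CCC[CH:3]=[C:8]=O` and the alkene `[CH2:5]=[CH2:9]`. In the ketene, C8 bears two double bonds, one to C3 and one to oxygen, while C3 bears its hydrogen and the propyl chain. The products hold no ring and no stereocentre.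

B3LYP-D3(BJ)/def2-SVP, gas phase, for energies, geometries and harmonic frequencies alike; in this class one molecule passes through the saddle point, and both barriers count from the reactant at its lowest located minimum. Added here is the change in zero-point energy, the energy that a molecule's vibrations keep even at absolute zero. In electronic energy 51.7 kcal/mol, with zero-point energy 49.0 kcal/mol: this reaction's correction comes to -2.7 kcal/mol. 44 reactions counted for the class: a median correction of -2.2 kcal/mol, four in five between -2.6 kcal/mol and -2.0 kcal/mol. Taking 2.2 kcal/mol off the electronic barrier of each of these reactions gave the one with zero-point energy to within 0.4 kcal/mol in at least four cases in five: the margin to keep. What the median correction gives here, 49.5 kcal/mol, misses the computed 49.0 kcal/mol by 0.5 kcal/mol: outside the margin.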